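Question: how high is the barrier for the insertion of `[CH2:7]=[NH:9]` into the carbon-oxygen bond of `[H]/N=[C:2](/C)[OH:8]`, and how does the number depend on the level at which it is evaluated?

Answer. At the saddle point the reacting atoms C2, O8, C7 and N9 form a ring of four atoms. The two molecules enter as `[NH:9]=[CH2:7]` and `[H]/N=[C:2](/C)[OH:8]`. C2 carries an imine nitrogen, a methyl group and the hydroxyl oxygen O8. In the partner, C7 is a methylene carbon drawn with a double bond to N9. The product is `[H]/N=[C:2](/C)[NH:9][CH2:7][OH:8]`, in which the unit of N9 and C7 stands between C2 and O8. Reading the two sides against each other names the changes. N9-C2 forms. C7-O8 forms. C2-O8 breaks. C7-N9 drops to a single bond. All four changes belong to the same step, and O8 keeps its hydrogen throughout.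

The saddle point and the minima on both sides were optimised at B3LYP-D3(BJ)/def2-SVP; every other level is a single point on those geometries. A word on the convention: what follows is electronic energy at B3LYP-D3(BJ)/def2-SVP in the gas phase wherever nothing else is named, with each barrier counted from the separated molecules.

Two things are open. What does the dispersion term do to the barrier of this step? What does the change to the second level with its own basis set do to it?

For the dispersion term the answer of the calculation is that at B3LYP-D3(BJ)/def2-SVP, in electronic energy, the D3(BJ) dispersion term lowers the barrier, counted from the separated molecules, by 4.4 kcal/mol. For the other level, in electronic energy in the gas phase, the change from B3LYP-D3(BJ)/def2-SVP to M06-2X/def2-TZVP//B3LYP-D3(BJ)/def2-SVP raises the barrier, counted from the separated molecules, by 5.9 kcal/mol.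

Now the barriers themselves: on the geometries optimised at B3LYP-D3(BJ)/def2-SVP, the saddle point's and those of the minima on both sides, the barrier in electronic energy above the separated molecules in the gas phase comes to 51.2 kcal/mol at B3LYP-D3(BJ)/def2-SVP, 55.6 kcal/mol at B3LYP/def2-SVP and 57.0 kcal/mol at M06-2X/def2-TZVP.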